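`C=C/[CH:3]=[N+:9](/C)[O-:4].FC(F)C[C:8]#[CH:2]>>C=C[C@@H:3]1[N:9](C)[O:4][C:8](CC(F)F)=[CH:2]1`

`C/[N+:9]([O-:4])=[CH:3]/C1CC1.FC(F)C[C:8]#[CH:2]>>C[N:9]1[O:4][C:8](CC(F)F)=[CH:2][C@@H:3]1C1CC1`

Each of the two reactions drawn here, read from left to right, is a 1,3-dipolar cycloaddition of a nitrone to an alkyne.

One thing differs between the two drawings: the group on C3, a vinyl group in the vinyl member and a cyclopropyl group in the cyclopropyl member. Everything else is shared. The nitrone has C3 double-bonded to N9, which carries a methyl group and O4; N9 has the formal plus charge and O4 the formal minus. C3 holds one hydrogen besides the varied group. The alkyne is terminal: C2 bears hydrogen, and C8 bears a difluoroethyl chain. The bond changes are the same in both members. C3-C2 forms, and O4-C8 forms. C3-N9 drops to a single bond, and C2-C8 drops to a double bond. No bond breaks outright, and the formal charges on N9 and O4 are gone in the product. The varied group sits directly on C3, an atom that gains a bond. Each product is a five-membered ring of C3, N9, O4, C8 and C2, with the double bond between C2 and C8. C3 is now a stereocentre, bonded to hydrogen, N9, C2 and the vinyl or cyclopropyl group; the methyl group stays on N9 and the difluoroethyl chain on C8.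

Every barrier below is computed at B3LYP-D3(BJ)/def2-SVP in the gas phase; which barrier is the lower is said only for gaps over 1.0 kcal/mol; either member's barrier starts from the separated molecules; the geometries come from B3LYP-D3(BJ)/def2-SVP for both kinds of energy, the harmonic frequencies from the same level; a zero-point-corrected energy holds the electronic energy and the zero-point energy of the harmonic vibrations.

In electronic energy the calculation gives 7.3 kcal/mol for the vinyl member and 4.8 kcal/mol for the cyclopropyl member; between the two lies a gap of 2.5 kcal/mol, the cyclopropyl member being the lower.

The barriers in the zero-point-corrected energy are 8.4 kcal/mol for the vinyl member and 5.9 kcal/mol for the cyclopropyl member; between the two lies a gap of 2.5 kcal/mol, the cyclopropyl member being the lower.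

From electronic energy to the zero-point-corrected energy the vinyl member's barrier moves by +1.1 kcal/mol and the cyclopropyl member's by +1.1 kcal/mol: taken as the cyclopropyl member's barrier less the vinyl member's, the gap is -2.5 kcal/mol before the change and after, the same to the tenth.

Over 266 counted pairs, made of 274 reactions of this class, the sizes of the moves have these medians: 1.2 kcal/mol for a barrier, 0.1 kcal/mol for a gap; for eight of ten gaps the move is 0.3 kcal/mol or less; the order that is called in electronic energy, in 183 pairs, stands in the zero-point-corrected energy in 178, is turned round in none and is too close to call in 5; this pair is among those counted.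

Where a further pair of the class comes in, carry the gap over from electronic energy to the zero-point-corrected energy unchanged and allow 0.3 kcal/mol, which covers eight cases of ten; against a gap's 0.1 kcal/mol, a barrier's own median move is 1.2 kcal/mol: twice as much or more; these numbers are on the change of the kind of energy alone, not on how true the harmonic treatment is.

This pair's gap moves by 0.0 kcal/mol, within the allowance of 0.3 kcal/mol; and the order stands: the lower barrier is the cyclopropyl member's in electronic energy and in the zero-point-corrected energy.

How often such an estimate holds was counted on some computed cases of the class; for further cases it may hold less often.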